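The bonds to make and break come straight from the drawing: `CC[C:5]([CH:4]=[CH2:7])=[CH2:9].CO/[CH:2]=[CH:8]/C#N>>CC[C:5]1=[CH:4][CH2:7][C@@H:8](C#N)[C@H:2](OC)[CH2:9]1`. C7-C8 forms and C9-C2 forms, so two new bonds join the two molecules. C5-C9 drops to a single bond, C7-C4 drops to a single bond and C8-C2 drops to a single bond, while C4-C5 rises to a double bond. The ethyl group stays on C5, the methoxy group on C2 and the cyano group on C8. In the product, C5, C4, C7, C8, C2 and C9 make up a six-membered ring. The step drawn here, read from left to right, is a Diels-Alder reaction.

The saddle point and the minima on both sides were optimised at B3LYP-D3(BJ)/def2-SVP. At the saddle point the reacting atoms form a ring of six atoms, and its shape is endo, with the cyano group as the reference. Every other level here is a single point on those geometries. As someone planning a synthesis, I want a number for the climb. How high is it, and what does each level make of this same saddle point?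

Energies are given in electronic energy at B3LYP-D3(BJ)/def2-SVP in the gas phase and a barrier is counted from the separated molecules, unless something else is named. On that footing the calculation finds a barrier that comes to 19.4 kcal/mol above the separated molecules, in electronic energy at B3LYP-D3(BJ)/def2-SVP in the gas phase. We start with a change of basis set alone, which brings a barrier that comes to 23.4 kcal/mol above the separated molecules, in electronic energy at B3LYP-D3(BJ)/def2-TZVP//B3LYP-D3(BJ)/def2-SVP in the gas phase. Next come two levels that keep the basis set of the geometry and change the functional. The first of them yields a barrier that comes to 17.7 kcal/mol above the separated molecules, in electronic energy at PBE0-D3(BJ)/def2-SVP//B3LYP-D3(BJ)/def2-SVP in the gas phase. The second yields a barrier that comes to 23.3 kcal/mol above the separated molecules, in electronic energy at ωB97X-D/def2-SVP//B3LYP-D3(BJ)/def2-SVP in the gas phase. Last is a level where functional and basis set both differ, and there the saddle point carries a barrier that comes to 23.5 kcal/mol above the separated molecules, in electronic energy at M06-2X/6-311+G(d,p)//B3LYP-D3(BJ)/def2-SVP in the gas phase.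

The same question goes to the two ends of the step: how much energy separates the starting pair from the ring product? The level of the geometry itself assigns a -39.5 kcal/mol reaction energy between the separate, relaxed molecules of the two sides, in electronic energy at B3LYP-D3(BJ)/def2-SVP in the gas phase. The change of basis set brings a -32.7 kcal/mol reaction energy between the separate, relaxed molecules of the two sides, in electronic energy at B3LYP-D3(BJ)/def2-TZVP//B3LYP-D3(BJ)/def2-SVP in the gas phase. The two levels that change the functional yield, in turn, a -49.1 kcal/mol reaction energy between the separate, relaxed molecules of the two sides, in electronic energy at PBE0-D3(BJ)/def2-SVP//B3LYP-D3(BJ)/def2-SVP in the gas phase and a -47.0 kcal/mol reaction energy between the separate, relaxed molecules of the two sides, in electronic energy at ωB97X-D/def2-SVP//B3LYP-D3(BJ)/def2-SVP in the gas phase. The remaining level assigns a -41.8 kcal/mol reaction energy between the separate, relaxed molecules of the two sides, in electronic energy at M06-2X/6-311+G(d,p)//B3LYP-D3(BJ)/def2-SVP in the gas phase.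

Back to the barrier: how large is each difference from the level of the geometry, and in which direction? For the change of basis set, from B3LYP-D3(BJ)/def2-SVP to B3LYP-D3(BJ)/def2-TZVP//B3LYP-D3(BJ)/def2-SVP the barrier, counted from the separated molecules, rises by 4.0 kcal/mol; both barriers are in electronic energy in the gas phase. For the first level that changes the functional, from B3LYP-D3(BJ)/def2-SVP to PBE0-D3(BJ)/def2-SVP//B3LYP-D3(BJ)/def2-SVP the barrier, counted from the separated molecules, falls by 1.7 kcal/mol; both barriers are in electronic energy in the gas phase. For the second, from B3LYP-D3(BJ)/def2-SVP to ωB97X-D/def2-SVP//B3LYP-D3(BJ)/def2-SVP the barrier, counted from the separated molecules, rises by 3.9 kcal/mol; both barriers are in electronic energy in the gas phase. For the level that differs in both, from B3LYP-D3(BJ)/def2-SVP to M06-2X/6-311+G(d,p)//B3LYP-D3(BJ)/def2-SVP the barrier, counted from the separated molecules, rises by 4.1 kcal/mol; both barriers are in electronic energy in the gas phase.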